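`c1ccc([C:9]2=[N:2][C@H:7](C3CC3)[CH2:6]2)cc1>>c1ccc([C:9](/[N:2]=[CH:7]\C2CC2)=[CH2:6])cc1`

`c1ccc([C:9]2=[N:2][C@H:7](c3ccccc3)[CH2:6]2)cc1>>c1ccc([C:9](/[N:2]=[CH:7]\c2ccccc2)=[CH2:6])cc1`

Each of the two reactions drawn here, read from left to right, is a four-electron ring opening of a 1-azetine.

The cyclopropyl member and the phenyl member share the same core. Each starts from a four-membered ring with one nitrogen in it. The ring runs C9, N2, C7, C6 and back to C9. C9 carries a phenyl ring and is joined to N2 by a double bond. C6 is a plain methylene carbon. C7 carries one hydrogen and the group that differs.

The bond changes are the same in both reactions. One ring bond breaks, C6-C7, and no new bond forms between atoms that were apart. C6-C9 rises to a double bond. N2-C7 rises to a double bond. C9-N2 drops to a single bond.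

The one change between the two reactions is the group on C7: a cyclopropyl ring in the cyclopropyl member, a phenyl ring in the phenyl member. That group sits directly on a reacting atom, at one end of the bond that breaks. The phenyl ring on C9 is common to both.

Each product is an open chain running C6, C9, N2, C7. A methylene end is double-bonded to C9, which still holds its phenyl ring. N2 is single-bonded to C9 and double-bonded to C7, and C7 holds one hydrogen and the group that differs. The cyclopropyl ring is drawn intact in its product, and the phenyl member's product carries two phenyl rings, one on C9 and one on C7.

Every barrier below is an electronic energy at B3LYP-D3(BJ)/def2-SVP; two barriers that lie 1.0 kcal/mol or less apart count as too close to call; one set of geometries, from the gas phase, serves both media; both members' barriers are counted from the reactant at its lowest located minimum.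

The barriers in the gas phase are 36.6 kcal/mol for the cyclopropyl member and 34.9 kcal/mol for the phenyl member; the phenyl member's is the lower by 1.7 kcal/mol.

In a conductor-like polarizable continuum model of toluene the barrier is 36.8 kcal/mol for the cyclopropyl member and 35.0 kcal/mol for the phenyl member: the phenyl member has the lower one, by 1.8 kcal/mol.

From the gas phase to the conductor-like model of toluene the cyclopropyl member's barrier moves by +0.2 kcal/mol and the phenyl member's by +0.1 kcal/mol; the phenyl member's barrier less the cyclopropyl member's makes a gap of -1.7 kcal/mol before the change and of -1.8 kcal/mol after, a move of 0.1 kcal/mol.

Across 399 counted pairs of 336 reactions in this class, 0.2 kcal/mol is the median size of a barrier's move and 0.2 kcal/mol that of a gap's; eight of ten gaps move by 0.5 kcal/mol or less; counted over the 266 pairs whose gap is called in the gas phase: the same order in the conductor-like model of toluene in 256, the other order in none, too close to call in 10; this pair is among those counted.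

Turning to a further pair of the class, the gap in the gas phase stands for the gap in the conductor-like model of toluene, give or take 0.5 kcal/mol in eight cases of ten; a single barrier moves no further here than a gap: 0.2 kcal/mol in the median against 0.2 kcal/mol; these numbers are on the change of medium alone, not on how true the continuum model is.

Here the gap moves by 0.1 kcal/mol and so lies within the 0.5 kcal/mol that eight of ten keep; the phenyl member has the lower barrier in the gas phase and in the conductor-like model of toluene alike: the order holds.

How often such an estimate holds was counted on some computed cases of the class; for further cases it may hold less often.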